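How do the two new bonds share the step drawn below, and what does that step cost in energy?

The reaction is `FC(F)(F)c1cccc([N:7]=[N+:8]=[N-:6])c1.CO/[CH:3]=[CH:2]/C>>CO[C@@H:3]1[N:7](c2cccc(C(F)(F)F)c2)[N:8]=[N:6][C@H:2]1C`.

The step drawn here, read from left to right, is a 1,3-dipolar cycloaddition of an azide to an alkene.

Partner A is `[N-:6]=[N+:8]=[N:7]c1cccc(C(F)(F)F)c1`, which bears N6, N7 and N8, and partner B is `C/[CH:2]=[CH:3]/OC`, which bears C2 and C3. In the drawing, N7 carries the aryl ring with its trifluoromethyl group and ends up bonded to C3, the carbon bearing the methoxy group. N6, the terminal nitrogen of the azide, ends up bonded to C2, the carbon bearing the methyl group. Two bonds form, N7-C3 and N6-C2, and a five-membered ring closes through C3, N7, N8, N6 and C2. C3-C2 drops to a single bond, and N7-N8 drops to a single bond.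

Bond orders are Wiberg bond orders in the IAO basis and charges are IAO charges, at B3LYP-D3(BJ)/def2-SVP.

Does the path pass through an intermediate on its way from the partners to the ring? The path has a single stage.

How far apart are the reacting atoms at the saddle point? The optimised structure has 2.32 Å for N7-C3 and 2.05 Å for N6-C2 at the transition state. Which new bond has come further there? The bond order of N6-C2 at the transition state, 0.42, is larger than that of N7-C3, 0.22. In terms of progress, N6-C2 has covered 42% of the way to its product bond order at the transition state, and N7-C3 has covered 23% of the way to its product bond order. As for the sequence, along the path N6-C2 changes before N7-C3. The saddle point carries a single imaginary frequency of 295i cm-1, and N6-C2 makes up 75% of the stretching of the two forming bonds in the imaginary mode.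

Where does this point lie between the two ends of the path? On average the two forming bonds stand at 33% of their change in bond order at the transition state, and this is an early transition state.

Which partner gives electrons? In the calculation, partner B has given up 0.24 e of charge at the transition state, and partner A has taken up 0.24 e of charge at the transition state. Turning to the frontier orbitals, the gap from the HOMO of partner B to the LUMO of partner A at B3LYP-D3(BJ)/def2-SVP, 4.4 eV, is smaller than the gap from the HOMO of partner A to the LUMO of partner B at B3LYP-D3(BJ)/def2-SVP, 7.9 eV.

Now the cost of the step. The setting, unless another is named: electronic energy, ωB97M-V/def2-TZVP//B3LYP-D3(BJ)/def2-SVP, the gas phase, with a barrier measured from the separated molecules. The climb comes out as an 18.4 kcal/mol barrier at ωB97M-V/def2-TZVP//B3LYP-D3(BJ)/def2-SVP in the gas phase, in electronic energy, above the separated molecules.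

What does it take to bend each partner into shape? The electronic distortion energy of partner A at B3LYP-D3(BJ)/def2-SVP in the gas phase, 24.8 kcal/mol, is larger than that of partner B, 8.2 kcal/mol. For the balance of the terms, the 24.8 kcal/mol of electronic energy to distort partner A, the 8.2 kcal/mol of electronic energy to distort partner B and the electronic interaction energy of -21.5 kcal/mol between them add up to the barrier of 11.5 kcal/mol in electronic energy above the separated molecules at B3LYP-D3(BJ)/def2-SVP in the gas phase.

Where does the step end? The step closes with a -34.7 kcal/mol reaction energy at ωB97M-V/def2-TZVP//B3LYP-D3(BJ)/def2-SVP in the gas phase, in electronic energy, between the separate, relaxed molecules of the two sides.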